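The forecaster could see the drawn structures, the bonds that change, the level and the medium, and no number of the calculation. The step as drawn is `O=[N+]([O-])c1cccc([C:7]([O:6][CH2:3][C:2]#[CH:4])=[CH2:1])c1>>O=[N+]([O-])c1cccc([C:7](=[O:6])[CH2:1][CH:4]=[C:2]=[CH2:3])c1`. As drawn, from left to right, this step is a propargyl Claisen-type [3,3]-sigmatropic rearrangement to an allene.

In the reactant, C7 bears the nitro-substituted benzene ring, is double-bonded to the terminal methylene C1 and is singly bonded to O6. O6 is joined to the methylene C3, C3 is joined to C2, and C2 is triple-bonded to the terminal carbon C4, which bears one hydrogen. The atoms C1, C7, O6, C3, C2 and C4 thus make a chain of six. In the product, C7 is a carbonyl carbon, C1 is a methylene between C7 and C4, and C4, C2 and C3 form the allene. C1-C4 forms and O6-C3 breaks. C7-O6 rises to a double bond, C1-C7 drops to a single bond, C3-C2 rises to a double bond, and C2-C4 drops from a triple to a double bond.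

The forecaster reasoned that the electrons would reorganise in one cyclic transition state, with no charged intermediate. It expected both partial bonds to be long at that point. The forecaster thought that the aryl group on C7 would conjugate with the enol ether in the reactant and more strongly with the new carbonyl in the product. It concluded that the step should be strongly downhill. The remote nitro group was thought to lower the barrier slightly and to leave its character alone. The alkyne end C4 should meet little resistance as the new bond closes, though bending the linear alkyne toward the allene geometry should cost some energy. The forecaster expected a barrier typical of uncatalysed rearrangements of this kind. Both partial bonds were thought to be stretched to a like fractional degree. The large driving force should pull the saddle toward the reactant. The forecaster concluded that the transition state would be central.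

What follows is free energy (harmonic, 1 atm) at PBE0-D3(BJ)/def2-TZVP on geometries from B3LYP-D3(BJ)/def2-SVP in the gas phase wherever nothing else is named, with each barrier counted from the minimum at the reactant end of the path. The path runs in one stage. For the climb out of the reactant, the barrier in free energy (harmonic, 1 atm) above the minimum at the reactant end of the path in the gas phase, always with the saddle point and the minima on both sides as optimised at B3LYP-D3(BJ)/def2-SVP, comes to 21.7 kcal/mol at B3LYP-D3(BJ)/def2-SVP, 27.1 kcal/mol at M06-2X/6-311+G(d,p), 26.0 kcal/mol at M06-2X/6-31G(d), 27.6 kcal/mol at M06-2X/def2-TZVP and 21.4 kcal/mol at PBE0-D3(BJ)/def2-TZVP. The blind forecast of 28.0 kcal/mol for the barrier in free energy (harmonic, 1 atm) above the minimum at the reactant end of the path at PBE0-D3(BJ)/def2-TZVP//B3LYP-D3(BJ)/def2-SVP in the gas phase lies 6.6 kcal/mol over the calculated value. The overall step comes with a reaction energy in free energy (harmonic, 1 atm) between the minima at the two ends of the path at PBE0-D3(BJ)/def2-TZVP//B3LYP-D3(BJ)/def2-SVP in the gas phase that comes to -30.0 kcal/mol.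

Now the geometry of the two reacting bonds. On the ether side there is O6-C3 measuring 1.43 Å at the reactant end of the path, and the optimised saddle has O6-C3 measuring 1.66 Å at the transition state. The forecast of 1.95 Å for O6-C3 is 0.29 Å longer than the calculated value. On the carbon side the calculation has C1-C4 measuring 1.52 Å at the product end of the path, and the saddle has C1-C4 measuring 2.07 Å at the transition state. The forecast of 2.22 Å for C1-C4 is 0.15 Å longer than the calculated value and counts as a hit.

Charges are IAO charges and bond orders are Wiberg bond orders in the IAO basis, at B3LYP-D3(BJ)/def2-SVP. The two carbons of the new bond carry a charge of -0.32 e on C1 at the reactant end of the path and a charge of -0.20 e on C4. At the saddle they carry a charge of -0.30 e on C1 at the transition state and a charge of -0.17 e on C4. The two reacting bonds show a bond order of 0.41 for C1-C4 and a bond order of 0.64 for O6-C3. The bonds bound for the carbonyl and for the allene end at C3 have a bond order of 1.24 for C7-O6 and a bond order of 1.28 for C3-C2. The other bonds of the ring have a bond order of 1.44 for C1-C7 and a bond order of 2.41 for C2-C4.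

How far have the reacting bonds come? C1-C4 has made 41% of its change in bond order, and O6-C3 has made 31% of its change in bond order. On average the two forming and breaking bonds stand at 36% of their change in bond order, with a synchronicity of 0.87 at the transition state. The blind forecast that the transition state would be central does not hold: this is an early transition state.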